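Student: I am looking at this step, `[CH:6]#[N+:2][O-:9].CCN(C)[C:4]#[N:3]>>CCN(C)[c:4]1[o:9][n:2][cH:6][n:3]1`, and I cannot see what has to happen for it to go. Where do I begin?

Tutor: Begin with one question: where between the two separate molecules and the ring does the transition state lie, and what does reaching it cost? The step drawn here, read from left to right, is a 1,3-dipolar cycloaddition of a nitrile oxide to a nitrile. Partner A is `[CH:6]#[N+:2][O-:9]`, which bears N2, C6 and O9, and partner B is `CCN(C)[C:4]#[N:3]`, which bears N3 and C4.

Now read the drawing. In partner A the atoms run C6, N2, O9, with a formal plus charge on N2 and a formal minus charge on O9. In partner B, C4 and N3 share a triple bond, and C4 carries a nitrogen with an ethyl and a methyl group. The product has a five-membered ring. Two bonds form to close it: C6-N3 and O9-C4. C6-N2 and N3-C4 are triple bonds on the left and ring bonds on the right, and N2-O9 stays in the ring. So what is open? How long are the new bonds at the saddle point, do they grow at one pace, and which partner gives electrons?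

Take the lengths: the saddle point shows C6-N3 at 1.98 Å and O9-C4 at 2.53 Å at the transition state. For the progress of each bond we need a measure. The charges are IAO charges and the bond orders are of Wiberg's kind, in the IAO basis, at B3LYP-D3(BJ)/def2-SVP. The forming bonds carry a C6-N3 bond order of 0.34 at the transition state and an O9-C4 bond order of 0.14, and among the bonds already drawn we find a C6-N2 bond order of 2.17 and an N3-C4 bond order of 2.46. C6-N3 has covered 26% of the way to its product bond order, and O9-C4 has covered 13% of the way to its product bond order. Along the path O9-C4 lags behind C6-N3. The path runs in one stage. The two forming bonds have made 20% of their change in bond order on average at the transition state, and this is an early transition state.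

Which partner gives electrons? Compare the frontier orbitals of the two molecules. The gap from the HOMO of partner A to the LUMO of partner B at B3LYP-D3(BJ)/def2-SVP, 8.5 eV, is larger than the gap from the HOMO of partner B to the LUMO of partner A at B3LYP-D3(BJ)/def2-SVP, 6.9 eV. Now look at the charge itself: partner B has given up 0.07 e of charge at the transition state.

That leaves the cost of the climb and the place where the step ends. The level is ωB97M-V/def2-TZVP//B3LYP-D3(BJ)/def2-SVP in the gas phase and the energies are given in electronic energy, unless something else is named; a barrier is counted from the separated molecules. The computed climb is a 13.9 kcal/mol barrier in electronic energy above the separated molecules at ωB97M-V/def2-TZVP//B3LYP-D3(BJ)/def2-SVP in the gas phase. The calculation closes the step with a -68.3 kcal/mol reaction energy in electronic energy between the separate, relaxed molecules of the two sides at ωB97M-V/def2-TZVP//B3LYP-D3(BJ)/def2-SVP in the gas phase.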